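A: Start with the ring of `c1cc([C:5]2=[CH:4][CH2:3]S[CH2:6]2)ccn1`. Sulfur stands in it between C3 and C6, and each of those two carbons carries one hydrogen that we will follow: H3 on C3, H6 on C6. Each also carries a second hydrogen, which stays. The pyridine ring hangs on C5, so C5 has C6 on one side and C4 on the other. The double bond of the ring joins C5 and C4, and C4 holds one hydrogen.

B: So sulfur links the two carbons that carry H3 and H6, and the pyridine ring stands on the carbon beside C6. What does the step do with them?

A: Drawn in full, it is `c1cc([C:5]2=[CH:4][CH2:3]S[CH2:6]2)ccn1>>c1cc(-[c:5]2[cH:4][cH:3]s[cH:6]2)ccn1.[H][H]`. As drawn, from left to right, this step is a loss of dihydrogen from a five-membered ring (a 1,4-elimination across the ring).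

B: Which bonds must change?

A: H6-H3 forms, H6-C6 breaks and C3-H3 breaks. The pyridine ring stays on C5 in `c1cc(-[c:5]2[cH:4][cH:3]s[cH:6]2)ccn1`, and H6 and H3 leave as `[H][H]`.

B: Two carbon-hydrogen bonds go and one new bond joins the two hydrogens. What are the terms for the energies?

A: The level is B3LYP-D3(BJ)/def2-SVP in the gas phase, the energies are given in electronic energy and a barrier is counted from the minimum at the reactant end of the path, unless something else is named. Bond orders are Wiberg bond orders in the IAO basis.

B: Where does the transition state lie?

A: 36% of the stretch of the path in which the bonds change lies before the transition state.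

B: And by the bond orders of H6-H3, H6-C6 and C3-H3?

A: The three forming and breaking bonds have made 49% of their change in bond order at the transition state, on average: by that measure (under 40% early, over 60% late) it is central; where it lies on the way, in per cent of the stretch, is another measure.

B: How high is the transition state?

A: The climb comes out as a 59.9 kcal/mol barrier above the minimum at the reactant end of the path, in electronic energy at B3LYP-D3(BJ)/def2-SVP in the gas phase. Beside it stands a 62.6 kcal/mol barrier above the minimum at the reactant end of the path, in electronic energy at ωB97M-V/def2-TZVP//B3LYP-D3(BJ)/def2-SVP in the gas phase.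

B: Do C3-H3 and H6-C6 change one after the other, or together?

A: Along the path C3-H3 and H6-C6 change together.

B: At what point of the stretch is each of those two bonds half changed?

A: C3-H3 is half changed at 35% of the stretch of the path in which the bonds change, and H6-C6 is half changed at 35% of that stretch.

B: What do H3 and H6 look like on the far side of the saddle point?

A: Take the three bonds that hold them, H6-H3, H6-C6 and C3-H3: 51% into the stretch of the path in which the bonds change, the electronic energy at B3LYP-D3(BJ)/def2-SVP in the gas phase stands at 56.0 kcal/mol above the minimum at the reactant end of the path; H6-H3 is 0.88 Å long (bond order 0.68), H6-C6 is 1.69 Å long (0.25), C3-H3 is 1.71 Å long (0.24).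

B: And toward the close of the stretch, at C3 and C6?

A: Stay with H3 and H6 on those two carbons: 98% into that stretch the energy stands at 34.1 kcal/mol; H6-H3 is 0.77 Å long (bond order 0.93), H6-C6 is 2.13 Å long (0.05), C3-H3 is 2.15 Å long (0.04). And the point at 98% of that stretch is not the path's end: its energy stands 19.8 kcal/mol above the minimum at the product end of the path. The calculation finds a 14.3 kcal/mol reaction energy between the minima at the two ends of the path, in electronic energy at B3LYP-D3(BJ)/def2-SVP in the gas phase.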